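`ClC(Cl)(Cl)[C:1]([O:5][C@H:3](Cc1ccccc1)[CH:9]=[CH2:7])=[NH:8]`

You have one bond to make here, N8-C7, and one to break, O5-C3, and both stand in the reaction as drawn: `ClC(Cl)(Cl)[C:1]([O:5][C@H:3](Cc1ccccc1)[CH:9]=[CH2:7])=[NH:8]>>ClC(Cl)(Cl)[C:1](=[O:5])[NH:8][CH2:7]/[CH:9]=[CH:3]\Cc1ccccc1`. As drawn, from left to right, this step is a [3,3]-sigmatropic rearrangement of an allylic imidate to an amide (the Overman type).

What are you looking at on the left? C1 bears the trichloromethyl group, a double bond to N8 and a single bond to O5. N8 carries one hydrogen. O5 links C1 to C3. And C3? It bears a hydrogen, a benzyl group and a vinyl group, whose inner carbon is C9 and whose terminal methylene carbon is C7. With four different groups on it, C3 is a stereocentre as drawn. How are the two ends of the new bond connected? Walk along the chain and you pass N8, C1, O5, C3, C9 and C7: six atoms, with N8 at one end and C7 at the other. What of the trichloromethyl group and the benzyl group? They stand on the reacting atoms as spectators, with every bond inside them the same on both sides of the arrow.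

Which other bonds change? There are four. C1-O5 rises to a double bond and N8-C1 drops to a single bond. C3-C9 rises to a double bond and C9-C7 drops to a single bond. At the saddle point the six reacting atoms form a ring, in a chair shape.

And what is new in the product? C1 is now an amide carbonyl carbon with O5 as its oxygen, N8 bears C1, C7 and its hydrogen, and C7 is a methylene carbon. C3 and C9 share the new double bond, drawn with C7 and the benzyl group cis across it, and the stereocentre at C3 is gone.

The geometries come from B3LYP-D3(BJ)/def2-SVP; the barriers, electronic energies in the gas phase, count from the reactant at its lowest located minimum. 33.7 kcal/mol at B3LYP/def2-SVP, 31.5 kcal/mol at B3LYP-D3(BJ)/def2-SVP: this step's barrier moves by -2.2 kcal/mol between the two. Over 122 steps of the class, computed alike, that change has a median of -3.3 kcal/mol; its middle eight tenths run from -5.6 kcal/mol to -2.0 kcal/mol: this step lies inside that span. Add the class's median to a barrier at B3LYP/def2-SVP: in eight of ten or more of these steps the sum lay within 2.3 kcal/mol of the barrier at B3LYP-D3(BJ)/def2-SVP; on a next step of the class allow for as much. For this step the sum is 30.4 kcal/mol and the barrier at B3LYP-D3(BJ)/def2-SVP 31.5 kcal/mol: 1.1 kcal/mol apart, within the allowance; taken as it is, the barrier at B3LYP/def2-SVP misses that at B3LYP-D3(BJ)/def2-SVP by 2.2 kcal/mol; this step is one of the 122 steps counted.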